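`C/[CH:5]=[NH+:3]/[CH-:8]C.[CH4:9]`

A methyl group sits on C5 and another on C8, the two carbons bonded to N3, in the reaction `C/[CH:5]=[NH+:3]/[CH-:8]C.[CH4:9]>>C[CH2:5][NH:3][CH:8](C)[CH3:9]`. In this step a carbon-carbon bond forms, a carbon-hydrogen bond forms, a carbon-hydrogen bond breaks and a carbon-nitrogen double bond becomes a single bond; the steps of its class, steps that start from two molecules, taken from a public data set and computed anew, all share this pattern of bonds between the same elements. In the steps of one class the same bonds change and the same ones share an atom; the members have at most 10 non-hydrogen atoms.

In `C/[CH:5]=[NH+:3]/[CH-:8]C`, an open chain of five heavy atoms, N3 bears one hydrogen and a formal positive charge and is double-bonded to C5, while C8, singly bonded to N3, bears one hydrogen and a formal negative charge. C5 also bears one hydrogen. The partner `[CH4:9]` is methane, and its C9 bears four hydrogens, H9 among them. C9-H9 breaks, and H9 goes to C5, where C5-H9 forms. C9 and its three remaining hydrogens go to C8, and C8-C9 forms. C5-N3 drops to a single bond. At the saddle point the reacting atoms N3, C5, H9, C9 and C8 make up a ring of five atoms. The product `C[CH2:5][NH:3][CH:8](C)[CH3:9]` is an uncharged secondary amine in which C5 now bears two hydrogens beside its methyl group, an ethyl group on N3, and C8 bears a new methyl group beside its original methyl group and its hydrogen, an isopropyl group on N3.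

Electronic energies in the gas phase, barriers from the separated molecules; both levels on geometries from B3LYP-D3(BJ)/def2-SVP. The barrier of this step: 36.5 kcal/mol at M06-2X/def2-TZVP; 34.9 kcal/mol at ωB97M-V/def2-TZVP; the move, -1.6 kcal/mol. Among the 78 steps of its class computed alike the median move is -1.2 kcal/mol; between -1.8 kcal/mol and -0.5 kcal/mol lie eight of ten: this step lies inside that span. The barrier at ωB97M-V/def2-TZVP of a next step computed alike is estimated by its barrier at M06-2X/def2-TZVP with the class's median added, give or take 0.7 kcal/mol: of the steps counted, eight of ten or more bear that out. Left as it stands, this step's 36.5 kcal/mol at M06-2X/def2-TZVP lies 1.6 kcal/mol from its barrier at ωB97M-V/def2-TZVP; the class's median added gives a sum of 35.3 kcal/mol, 0.4 kcal/mol away: within the allowance. The 78 steps counted include this step.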